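`CC[N-:9]/[N+:1](C)=[N:3]/C.COC(=O)[CH:4]=[CH2:5]`

Five atoms make up the ring in which the bonds change: N9, N1 and N3 of one partner, C5 and C4 of the other. The reaction as drawn is `CC[N-:9]/[N+:1](C)=[N:3]/C.COC(=O)[CH:4]=[CH2:5]>>CC[N:9]1[N:1](C)[N:3](C)[CH2:5][C@@H:4]1C(=O)OC`. The step drawn here, read from left to right, is a 1,3-dipolar cycloaddition of an azimine to an alkene.

In `CC[N-:9]/[N+:1](C)=[N:3]/C` a chain of three nitrogens runs from N9, which bears the ethyl group and the formal negative charge, through N1, which bears a methyl group and the formal positive charge, to N3, which bears the other methyl group and is doubly bonded to N1. In `COC(=O)[CH:4]=[CH2:5]` C4 carries the ester group and C5 is the methylene end of the double bond. The product is `CC[N:9]1[C@@H:4](C(=O)OC)[CH2:5][N:3](C)[N:1]1C`, with a ring of five atoms. Two bonds form, N3-C5 and N9-C4. N3-N1 drops to a single bond, and C5-C4 drops to a single bond. The transition state is endo, with the ester carbonyl group s-cis to the reacting double bond beside it.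

Energies and bond orders come next. The level is B3LYP-D3(BJ)/def2-SVP in the gas phase and the energies are given in electronic energy, unless something else is named; a barrier is counted from the complex of the two partners. By bond order is meant the Wiberg bond order in the IAO basis, by charge the IAO charge.

The atoms to look at are N3 and C5, and N9 and C4. In the calculation, 1% into the stretch of the path in which the bonds change, the electronic energy at B3LYP-D3(BJ)/def2-SVP in the gas phase stands at 3.2 kcal/mol above the complex of the two partners; N3-C5 is 2.62 Å long (bond order 0.07), N9-C4 is 2.85 Å long (0.03).

Where does the transition state lie? The transition state lies at 51% of the stretch of the path in which the bonds change. Judged by how far the bond changes have come, the transition state is central.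

How high is the transition state? The climb comes out as a 14.2 kcal/mol barrier in electronic energy above the complex of the two partners at B3LYP-D3(BJ)/def2-SVP in the gas phase. Beside it stands a 16.4 kcal/mol barrier in electronic energy above the complex of the two partners at ωB97M-V/def2-TZVP//B3LYP-D3(BJ)/def2-SVP in the gas phase.

How many stages does the path have? The path runs in one stage.

Which of the two new bonds has come further at the transition state? At the transition state, N3-C5 is further along than N9-C4.

Where along the stretch does each new bond reach the midpoint of its change? N3-C5 reaches half of its change at 49% of the stretch of the path in which the bonds change, and N9-C4 reaches half of its change at 69% of that stretch.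

On the product side of the transition state, the bonds to look at are again N3-C5 and N9-C4. On the computed path, 74% into the stretch of the path in which the bonds change, the electronic energy at B3LYP-D3(BJ)/def2-SVP in the gas phase stands at 7.3 kcal/mol above the complex of the two partners; N3-C5 is 1.58 Å long (bond order 0.86), N9-C4 is 2.10 Å long (0.54).

The point at 74% of that stretch is not the path's end: its energy stands 27.3 kcal/mol above the minimum at the product end of the path. The calculation finds a reaction energy in electronic energy between the minima at the two ends of the path at B3LYP-D3(BJ)/def2-SVP in the gas phase that comes to -20.0 kcal/mol.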